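On the left of `c1coc(C2(c3ccco3)C[C:8](=[O+:3][O-:6])C2)c1>>c1coc(C2(c3ccco3)C[C:8]3(C2)[O:6][O:3]3)c1`, C8 is the carbon of the carbonyl oxide. It sits in a cyclobutane ring, its two ring neighbours are methylene groups, and the ring carbon across from C8 carries two furan rings. C8 bears no hydrogen. O3 is joined to C8 by the drawn double bond and carries the formal positive charge, while O6, bonded to O3 alone, carries the formal negative charge. On the way to the product, the new bond C8-O6 forms and C8-O3 drops to a single bond. The product holds a three-membered ring of one carbon and two oxygens, joined in spiro fashion to the cyclobutane, with both furan rings still in place and no formal charge left in the drawing.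

The step drawn here, read from left to right, is a closure of a carbonyl oxide to a dioxirane.

The saddle point and the minima on both sides were optimised at B3LYP-D3(BJ)/def2-SVP, and every other level here is a single point on those structures. How high is the barrier to this closure at each level? How far apart do the levels place it? And what reaction energy belongs to each? The setting, unless another is named: electronic energy, B3LYP-D3(BJ)/def2-SVP, the gas phase, with a barrier measured from the reactant at its lowest located minimum.

The levels are taken in this order: B3LYP-D3(BJ)/6-31G(d), B3LYP-D3(BJ)/def2-TZVP, M06-2X/6-311+G(d,p) and ωB97X-D/6-311+G(d,p). The first of these keeps the density functional of the geometry's own level and changes the basis set. Here, with B3LYP-D3(BJ)/def2-SVP as the reference, B3LYP-D3(BJ)/6-31G(d)//B3LYP-D3(BJ)/def2-SVP gives a barrier, counted from the reactant at its lowest located minimum, that is 1.2 kcal/mol lower, in electronic energy in the gas phase. The second keeps that density functional as well, with another basis set. Here, with B3LYP-D3(BJ)/def2-SVP as the reference, B3LYP-D3(BJ)/def2-TZVP//B3LYP-D3(BJ)/def2-SVP moves the barrier, counted from the reactant at its lowest located minimum, by no more than 0.8 kcal/mol, in electronic energy in the gas phase: the two values count as about the same. The third changes both density functional and basis set. Here, with B3LYP-D3(BJ)/def2-SVP as the reference, M06-2X/6-311+G(d,p)//B3LYP-D3(BJ)/def2-SVP moves the barrier, counted from the reactant at its lowest located minimum, by no more than 0.1 kcal/mol, in electronic energy in the gas phase: the two values count as about the same. The fourth again changes both. Here, with B3LYP-D3(BJ)/def2-SVP as the reference, ωB97X-D/6-311+G(d,p)//B3LYP-D3(BJ)/def2-SVP moves the barrier, counted from the reactant at its lowest located minimum, by no more than 0.3 kcal/mol, in electronic energy in the gas phase: the two values count as about the same.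

Now the barriers themselves, in the same order, starting from the geometry's own level. Keeping the structures of the saddle point and of the minima on both sides as B3LYP-D3(BJ)/def2-SVP gave them, the barrier in electronic energy above the reactant at its lowest located minimum in the gas phase is 20.1 kcal/mol at B3LYP-D3(BJ)/def2-SVP, 18.9 kcal/mol at B3LYP-D3(BJ)/6-31G(d), 19.3 kcal/mol at B3LYP-D3(BJ)/def2-TZVP, 20.0 kcal/mol at M06-2X/6-311+G(d,p) and 19.8 kcal/mol at ωB97X-D/6-311+G(d,p).

The reaction energies remain, between the carbonyl oxide and the dioxirane, in that same order. The closure has a -21.5 kcal/mol reaction energy in electronic energy between the reactant and the product, each at its lowest located minimum at B3LYP-D3(BJ)/def2-SVP in the gas phase. The first two single points give a -22.1 kcal/mol reaction energy in electronic energy between the reactant and the product, each at its lowest located minimum at B3LYP-D3(BJ)/6-31G(d)//B3LYP-D3(BJ)/def2-SVP in the gas phase and a -19.1 kcal/mol reaction energy in electronic energy between the reactant and the product, each at its lowest located minimum at B3LYP-D3(BJ)/def2-TZVP//B3LYP-D3(BJ)/def2-SVP in the gas phase. The remaining two give a -25.8 kcal/mol reaction energy in electronic energy between the reactant and the product, each at its lowest located minimum at M06-2X/6-311+G(d,p)//B3LYP-D3(BJ)/def2-SVP in the gas phase and a -22.5 kcal/mol reaction energy in electronic energy between the reactant and the product, each at its lowest located minimum at ωB97X-D/6-311+G(d,p)//B3LYP-D3(BJ)/def2-SVP in the gas phase.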